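Let us put the structures on the board: `c1cc2[C@H]3C[C@@]4(N(C[C:9]#[CH:1])CC#C)C[C@@H](c2cc1)C[C@@](CC)(C3)O4.c1cc(OC)ccc1[N:4]=[N+:3]=[N-:5]>>c1c(ccc(-[n:4]2[cH:1][c:9]([n:5][n:3]2)CN([C@]23C[C@H]4c5c([C@@H](C3)C[C@@](C4)(CC)O2)cccc5)CC#C)c1)OC`. This is a cycloaddition of an azide to a terminal alkyne that gives the 1,4-triazole. We read the drawing atom by atom. In the substrate, one nitrogen carries two propargyl arms and a polycyclic group with an oxygen bridge. Only one arm reacts as drawn, and the other appears unchanged on the right of the arrow. In the reacting arm, C1 is the terminal carbon with its hydrogen, and C9 carries the methylene back to the nitrogen. In the anisyl azide, N4 bears the ring, N3 sits in the middle with its formal plus charge, and N5 is the terminal atom with its formal minus charge. On the right we draw C1-N4 and C9-N5 as new bonds. The product carries a five-membered triazole ring, with the anisyl group on a ring nitrogen.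

The forecaster was given the drawings, the bonds that change, the method and the questions, but no number. The forecaster reasoned that a methylene carrying an amine would do little to activate the alkyne. It reasoned that neither partner would gain much from orbital matching. The forecaster judged that distortion would make up the main cost, with the azide bending from linearity and the alkyne bending at both carbons. The forecaster reasoned that a purely electronic energy would contain no thermal or entropic penalty. It expected dispersion contact between the aryl azide and the polycyclic amine to lower the barrier a little. For the geometry, the forecaster expected C9-N5 to come out somewhat shorter than C1-N4 because the terminal nitrogen N5 would be unencumbered and because the forecaster mistook it for the more nucleophilic end, which in an azide is the substituted nitrogen, N4. The forecaster thought the aryl group on N4 would hold C1-N4 back. The forecaster assumed the methylene on C9 would leave this preference intact.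

Now we turn to the calculation. Energies and structures are those of OrbMol v2 (a neural network potential). The potential imitates ωB97M-V with def2-TZVPD. Geometries and energies both carry a correction from a small network trained on similar steps at the potential's target DFT level. Barriers count from the separate molecules, in gas-phase electronic energy. For the climb we have a 19.6 kcal/mol barrier. The blind forecast of 17.0 kcal/mol for the barrier proved 2.6 kcal/mol too low. Across the whole arrow we write a -72.9 kcal/mol reaction energy, between the isolated, relaxed molecules of the two sides. The path was traced from one starting conformer.

Next we look inside the saddle point. GFN2-xTB yielded both the charges and the Wiberg bond orders. Here we note a bond order of 2.58 for C1-C9 in the transition structure, a bond order of 1.43 for N4-N3 and a bond order of 2.08 for N3-N5. The new bonds show a bond order of 0.24 for C1-N4 and a bond order of 0.27 for C9-N5. Between the partners, the substrate has given up electron density at the saddle point, and the anisyl azide has taken up electron density at the saddle point.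

For scale, the triazole of the product has C1-N4 measuring 1.35 Å in the path's last minimum and C9-N5 at 1.36 Å at the path's product end. Back on the saddle point, we write down C1-N4 at 2.14 Å in the transition structure. The forecast of 2.20 Å for C1-N4 came out 0.06 Å too long. Beside it we write C9-N5 at 2.14 Å at the saddle point. The guess of 2.13 Å for C9-N5 proved 0.01 Å too short.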